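`CN(C)/[CH:5]=[CH:6]/[CH2:8][CH2:7]/[CH:2]=[CH:1]/C`

Let us take this one bond by bond. One bond has to be made, C1-C5, and one has to be given up, C7-C8. Here is the whole change with its labels: `CN(C)/[CH:5]=[CH:6]/[CH2:8][CH2:7]/[CH:2]=[CH:1]/C>>CN(C)[C@@H:5]([C@@H:1](C)[CH:2]=[CH2:7])[CH:6]=[CH2:8]`.

Read the reactant `CN(C)/[CH:5]=[CH:6]/[CH2:8][CH2:7]/[CH:2]=[CH:1]/C` with me. C5 carries the dimethylamino group and is doubly bonded to C6. C6 is joined to the methylene C8, C8 to the methylene C7, and C7 to C2, which is doubly bonded to C1, the carbon that bears the methyl group. What links the two alkene units? Only the C7-C8 bond. In the product `CN(C)[C@@H:5]([C@@H:1](C)[CH:2]=[CH2:7])[CH:6]=[CH2:8]` that link is gone and C1-C5 holds the two pieces. The double bonds move as well. C2-C7 rises to a double bond and C8-C6 rises to a double bond, while C1-C2 drops to a single bond and C6-C5 drops to a single bond. Count the reacting atoms: C1, C2, C7, C8, C6, C5. At the transition state they form a ring of six atoms, and the calculation has it in a boat shape.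

What is open, then? Three things. Where on the path does the transition state lie? How high is it? And do the making of one bond and the breaking of the other go hand in hand, or does one run ahead?

Two conventions, and then we walk. On the bookkeeping of bonds, charges are IAO charges and bond orders are Wiberg bond orders in the IAO basis. On the energies, what follows is electronic energy at B3LYP-D3(BJ)/def2-SVP in the gas phase wherever nothing else is named, with each barrier counted from the minimum at the reactant end of the path.

Start near the reactant end and look at the two carbons that must meet, and at the link between the methylenes. In the calculation, 4% into the stretch of the path in which the bonds change, the electronic energy at B3LYP-D3(BJ)/def2-SVP in the gas phase stands at 16.7 kcal/mol above the minimum at the reactant end of the path; C1-C5 is 2.75 Å long (bond order 0.02), C7-C8 is 1.76 Å long (0.88).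

Now move on to the top of the path and keep your eye on the same two distances. Where is the top? The computed path says that the transition state comes at 53% of the stretch of the path in which the bonds change. What does the molecule look like there? At that place, 53% into the stretch of the path in which the bonds change, the electronic energy at B3LYP-D3(BJ)/def2-SVP in the gas phase stands at 42.1 kcal/mol above the minimum at the reactant end of the path; C1-C5 is 2.33 Å long (bond order 0.35), C7-C8 is 2.54 Å long (0.22).

How high is that as a barrier? The geometry's own level yields a barrier of 42.1 kcal/mol in electronic energy above the minimum at the reactant end of the path at B3LYP-D3(BJ)/def2-SVP in the gas phase. A single-point energy on the same structures comes out as a barrier of 50.7 kcal/mol in electronic energy above the minimum at the reactant end of the path at ωB97M-V/def2-TZVP//B3LYP-D3(BJ)/def2-SVP in the gas phase.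

That leaves the question of sequence. You have two bond orders at each of the two stations, and you can set them beside each other yourself. As for the verdict of the calculation over the whole stretch, along the path C1-C5 lags behind C7-C8.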